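Let us start with what the forecaster could see, and what not. It had the two drawn structures, the list of bonds that change, the level and the medium. It had no number from the calculation. We put the same thing on the board: `COC[C@@H:8]1C[CH:6]=[CH:5][CH:3]=[CH:2]1>>COC[C:8]1=[CH:2][CH:3]=[CH:5][CH2:6]C1`.

We read the drawing before anything else. The reactant `COC[C@H:8]1[CH:2]=[CH:3][CH:5]=[CH:6]C1` is a six-membered ring with two conjugated double bonds, and C8 is a saturated ring carbon that bears H8 and the methoxymethyl group. On the other side of the ring, one methylene group away from C8, sits C6, the end of the diene. In the product `COC[C:8]1=[CH:2][CH:3]=[CH:5][CH2:6]C1` the hydrogen stands on C6. The bond H8-C8 breaks and H8-C6 forms. Around the ring, C8-C2 rises to a double bond and C2-C3 drops to a single bond. Further on, C3-C5 rises to a double bond and C5-C6 drops to a single bond. The carbon skeleton keeps its connections, and the ether oxygen is separated from C8 by one carbon.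

Now the reasoning from the structures alone. The forecaster reasoned that H8 would bridge C8 and C6 while the double bonds slide along by one position. It reasoned that the hydrogen would have to be shared between the two carbons inside a constrained ring, and that this should make the step costly. The forecaster thought the ether oxygen could not conjugate with the diene, so it expected only a weak inductive influence on the barrier. The forecaster argued that both sides are conjugated dienes with the same count of bonds, so it expected the two ends to lie close in energy. It reasoned that the product should be slightly preferred because its substituent stands on an alkene carbon. From that balance the forecaster expected a central transition state. It expected both bonds to H8 to be stretched beyond an ordinary length there, with the one to C8 expected to be the shorter of the two.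

We turn to the optimised structures, and we begin with geometry. On the reactant side the hydrogen starts with an H8-C8 distance of 1.11 Å at the reactant end of the path. At the saddle point we find an H8-C8 distance of 1.52 Å at the transition state. For this breaking bond, the forecast of 1.41 Å for H8-C8 was 0.11 Å too short, which counts as a hit. The partner bond is the next one to ask about. The computed saddle point has an H8-C6 distance of 1.53 Å, and the path finishes with an H8-C6 distance of 1.11 Å at the product end of the path. The blind forecast of 1.45 Å for H8-C6 at the transition state was 0.08 Å too short, which counts as a hit.

How far have the bonds come in electronic terms? A word on definitions before we answer: bond orders are Wiberg bond orders in the IAO basis and charges are IAO charges, at B3LYP-D3(BJ)/def2-SVP. The hydrogen carries a bond order of 0.43 for H8-C8 at the transition state and a bond order of 0.43 for H8-C6. In the carbon chain we read a bond order of 1.36 for C8-C2, a bond order of 1.46 for C2-C3 and a bond order of 1.44 for C3-C5. The remaining link shows a bond order of 1.40 for C5-C6. As for the course of the transfer, the path has a single stage, and along the path H8-C8 and H8-C6 change together. Expressed as progress, on average the two forming and breaking bonds stand at 50% of their change in bond order at the transition state. That brings us to where the saddle point lies on the path: the blind forecast that the transition state would be central holds: the saddle point is central.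

Only now do we need energies, and the convention comes with them: what follows is electronic energy at M06-2X/def2-TZVP on geometries from B3LYP-D3(BJ)/def2-SVP in the gas phase wherever nothing else is named, with each barrier counted from the minimum at the reactant end of the path. Across the whole step the calculation finds a -1.2 kcal/mol reaction energy in electronic energy between the minima at the two ends of the path at M06-2X/def2-TZVP//B3LYP-D3(BJ)/def2-SVP in the gas phase. What remains is the height of the climb, and here we obtain a barrier of 43.6 kcal/mol in electronic energy above the minimum at the reactant end of the path at M06-2X/def2-TZVP//B3LYP-D3(BJ)/def2-SVP in the gas phase. Set against that number, the blind forecast of 36.0 kcal/mol for the barrier in electronic energy above the minimum at the reactant end of the path at M06-2X/def2-TZVP//B3LYP-D3(BJ)/def2-SVP in the gas phase was 7.6 kcal/mol too low.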